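Study notes, for later. In `O=c1o[cH:8][cH:1][cH:5][cH:9]1` C8 carries the ring oxygen and C9 sits next to the carbonyl carbon, with C1 and C5 between them. In `c1csc([CH:4]=[CH2:2])n1` C4 bears the thiazole ring and C2 is the terminal methylene end of the vinyl group. The whole step as drawn: `O=c1o[cH:8][cH:1][cH:5][cH:9]1.c1csc([CH:4]=[CH2:2])n1>>O=C1O[C@H:8]2[CH:1]=[CH:5][C@@H:9]1[CH2:2][C@H:4]2c1nccs1`.

The step drawn here, read from left to right, is a Diels-Alder reaction of a 2-pyrone with an alkene.

Two bonds form, C9-C2 and C8-C4. C2-C4, C8-C1 and C9-C5 drop to single bonds, and C5-C1 gains double-bond character.

From the structures alone the forecaster reasoned that C2 would be the more nucleophilic end of the vinyl group, and it mistook C9 for the more electrophilic end of the ring's diene, which in this 2-pyrone is C8. It expected C9-C2 to change before C8-C4. The forecaster thought the ring would have to give up its conjugation, and it reasoned that the vinyl partner would be only modestly activated. The barrier should then be higher than for a strongly polarized pair. The same loss of conjugation should push the transition state somewhat past the midpoint. The forecaster reasoned that forming two sigma bonds would keep it from being very late; it judged the transition state central. It expected one transition state and no hidden intermediate, a path in one stage.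

Now along the path. The setting, unless another is named: electronic energy, B3LYP-D3(BJ)/def2-SVP, the gas phase, with a barrier measured from the complex of the two partners. By bond order is meant the Wiberg bond order in the IAO basis, by charge the IAO charge.

The two distances to watch are C9-C2 and C8-C4: 24% of the way along the stretch of the path in which the bonds change, the electronic energy at B3LYP-D3(BJ)/def2-SVP in the gas phase lies 16.7 kcal/mol above the complex of the two partners; C9-C2 measures 2.38 Å (bond order 0.16), C8-C4 measures 2.51 Å (0.11).

Where does the transition state lie? The transition state is reached at 49% of the stretch of the path in which the bonds change.

How high is it? Its height comes out as a 25.7 kcal/mol barrier in electronic energy above the complex of the two partners at ωB97M-V/def2-TZVP//B3LYP-D3(BJ)/def2-SVP in the gas phase, beside a 22.8 kcal/mol barrier in electronic energy above the complex of the two partners at B3LYP-D3(BJ)/def2-SVP in the gas phase. The blind forecast of 22.0 kcal/mol for the barrier in electronic energy above the complex of the two partners at B3LYP-D3(BJ)/def2-SVP in the gas phase was 0.8 kcal/mol too low, which counts as a hit.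

Next, its position judged by bond order: the blind forecast that the transition state would be central holds: the two forming bonds have made 41% of their change in bond order at the transition state, on average: by that measure (under 40% early, over 60% late) it is central; where it lies on the way, in per cent of the stretch, is another measure.

Do C9-C2 and C8-C4 change together or one after the other? The blind forecast that C9-C2 would change before C8-C4 along the path has the numbers leaning for it: the distances and bond orders put C9-C2 slightly ahead, though not by enough on every measure for a firm call.

As for the shape of the whole path, the forecast that the path would run in one stage holds: along the path the bonds change in one stage.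

Back to the distances C9-C2 and C8-C4: 99% of the way along the stretch of the path in which the bonds change, the electronic energy at B3LYP-D3(BJ)/def2-SVP in the gas phase lies 8.7 kcal/mol below the complex of the two partners; C9-C2 measures 1.63 Å (bond order 0.93), C8-C4 measures 1.71 Å (0.88).

At 99% of that stretch the path is not yet at its end: the energy there lies 6.6 kcal/mol above the minimum at the product end of the path. The step has a reaction energy that comes to -15.3 kcal/mol in electronic energy between the minima at the two ends of the path at B3LYP-D3(BJ)/def2-SVP in the gas phase. B3LYP-D3(BJ)/def2-SVP puts this step's reaction energy too high: on the same geometries ωB97M-V/def2-TZVP gives -22.7 kcal/mol.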